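On the nitrile ylide `Fc1ccc([C:1]#[N+:6][CH2-:7])cc1`, C1 carries the fluorophenyl ring, N6 stands next to it, and C7 is a plain methylene end. In the alkyne `COC(=O)C[C:2]#[CH:4]`, C4 holds only a hydrogen, while C2 bears a methylene group tied to the methyl ester. Either way, two new carbon-carbon bonds close a five-membered ring with one nitrogen.

The fork lies in which end meets which. In `Fc1ccc([C:1]#[N+:6][CH2-:7])cc1.COC(=O)C[C:2]#[CH:4]>>COC(=O)C[C:2]1=[CH:4][CH2:7][N:6]=[C:1]1c1ccc(F)cc1`, C1-C2 forms and C7-C4 forms, and this is the substituted carbon at substituted carbon path. In `Fc1ccc([C:1]#[N+:6][CH2-:7])cc1.COC(=O)C[C:2]#[CH:4]>>COC(=O)C[C:2]1=[CH:4][C:1](c2ccc(F)cc2)=[N:6][CH2:7]1`, C1-C4 forms and C7-C2 forms, and this is the substituted carbon at unsubstituted carbon path.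

The forecaster reasoned that the highest occupied orbital of the ylide would sit largely on C1. The forecaster argued that the ester would polarise the alkyne only weakly from its place one methylene away from C2. It thought that C4 would have the larger share of the empty orbital and would also be the end open to approach. The forecaster judged that C1 should bond to C4 and that C7 should bond to C2. It expected that pairing C1 with C2 would put the fluorophenyl ring and the ester side chain on neighbouring forming centres. The forecaster expected that the substituted carbon at unsubstituted carbon path would have the lower barrier. The forecaster thought that the weak polarisation would limit the gap and that this path would still stay clearly ahead.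

Unless something else is named, barriers are counted from the separated molecules and given in electronic energy, in the gas phase, at ωB97M-V/def2-TZVP//B3LYP-D3(BJ)/def2-SVP. The blind forecast that the substituted carbon at unsubstituted carbon path would have the lower barrier does not hold: the barrier in electronic energy above the separated molecules at ωB97M-V/def2-TZVP//B3LYP-D3(BJ)/def2-SVP in the gas phase on the substituted carbon at substituted carbon path, 5.9 kcal/mol, is lower than that on the substituted carbon at unsubstituted carbon path, 8.0 kcal/mol. On the size of the gap, the blind forecast of 2.0 kcal/mol for the gap by which the substituted carbon at unsubstituted carbon path would lie below the other, both barriers taken in electronic energy above the separated molecules at ωB97M-V/def2-TZVP//B3LYP-D3(BJ)/def2-SVP in the gas phase, came out 4.1 kcal/mol too large.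

Next come the two saddle points. For how far the new bonds have come, by bond order is meant the Wiberg bond order in the IAO basis, at B3LYP-D3(BJ)/def2-SVP. In the calculation, the pairing of C1 with C2 shows 2.44 Å for C1-C2 and 2.46 Å for C7-C4 at the transition state of the substituted carbon at substituted carbon path. C7-C4 and C1-C2 are about equally far along at the transition state of the substituted carbon at substituted carbon path. In this structure, the two forming bonds have made 20% of their change in bond order on average at the transition state of the substituted carbon at substituted carbon path.

Turning to the pairing of C1 with C4, the optimised structure has 2.45 Å for C1-C4 and 2.52 Å for C7-C2 at the transition state of the substituted carbon at unsubstituted carbon path. At the transition state of the substituted carbon at unsubstituted carbon path, C7-C2 and C1-C4 are about equally far along. For this pairing, the two forming bonds have made 19% of their change in bond order on average at the transition state of the substituted carbon at unsubstituted carbon path. The transition state is early in both paths.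

The substituted carbon at substituted carbon path is favoured over the substituted carbon at unsubstituted carbon path, of the paths computed, and the barrier in electronic energy above the separated molecules at ωB97M-V/def2-TZVP//B3LYP-D3(BJ)/def2-SVP in the gas phase of the substituted carbon at substituted carbon path lies 2.1 kcal/mol below that of the substituted carbon at unsubstituted carbon path.

What do the two saddle points look like side by side? On the progress of the new bonds, the mean share of their change in bond order that the two forming bonds have made at the transition state of the substituted carbon at unsubstituted carbon path, 19%, and that at the transition state of the substituted carbon at substituted carbon path, 20%, are about the same. The synchronicity at the transition state of the substituted carbon at unsubstituted carbon path, 1.00, is larger than that at the transition state of the substituted carbon at substituted carbon path, 0.94.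

Across the whole reaction, the reaction energy in electronic energy between the separate, relaxed molecules of the two sides at ωB97M-V/def2-TZVP//B3LYP-D3(BJ)/def2-SVP in the gas phase on the substituted carbon at substituted carbon path, -97.1 kcal/mol, is higher than that on the substituted carbon at unsubstituted carbon path, -98.2 kcal/mol. Finally, the barrier in electronic energy above the separated molecules at B3LYP-D3(BJ)/def2-SVP in the gas phase on the substituted carbon at unsubstituted carbon path, 4.8 kcal/mol, is higher than that on the substituted carbon at substituted carbon path, 2.3 kcal/mol.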